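Look first at what sits on the reacting atoms. The diene `[CH2:4]=[CH:7][C:3](=[CH2:8])C#N` carries a cyano group on C3, an inner carbon, with the methylene ends C8 next to it and C4 beyond C7. The other partner, `C/[CH:1]=[CH:2]/[N+](=O)[O-]`, has a methyl group on C1 and a nitro group on C2. Which bonds must change? C4-C1 forms and C8-C2 forms, so a six-membered carbon ring closes. C4-C7, C3-C8 and C1-C2 drop to single bonds, C7-C3 rises to a double bond, and in the product the cyano group still stands on that double bond. The reacting atoms make a ring of six at the transition state, and the arrangement is endo.

What would you say about the energies with the structures alone in hand? The forecaster reasoned that the cyano group and the nitro group both pull electron density away, so that the two partners should pair poorly. It thought that this would make the climb harder than for an unsubstituted diene. The forecaster argued that the nitro group polarises its double bond, which should help. The methyl group on C1 was expected to slow things a little. For the reaction energy the forecaster reasoned that two pi bonds would be traded for two sigma bonds with a large release of energy. It thought that the conjugated cyano group would add some stabilisation and that the neighbouring methyl and nitro groups would take some away.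

Now you need a convention: barriers are counted from the separated molecules; unless something else is named they are given in electronic energy, in the gas phase, at ωB97M-V/def2-TZVP//B3LYP-D3(BJ)/def2-SVP. On that footing the saddle point stands at a barrier of 19.0 kcal/mol in electronic energy above the separated molecules at ωB97M-V/def2-TZVP//B3LYP-D3(BJ)/def2-SVP in the gas phase. On the height of the climb, the blind forecast of 20.0 kcal/mol for the barrier in electronic energy above the separated molecules at ωB97M-V/def2-TZVP//B3LYP-D3(BJ)/def2-SVP in the gas phase was 1.0 kcal/mol too high, which counts as a hit. The ring closure as a whole comes with a -49.5 kcal/mol reaction energy in electronic energy between the separate, relaxed molecules of the two sides at ωB97M-V/def2-TZVP//B3LYP-D3(BJ)/def2-SVP in the gas phase. The blind forecast of -38.0 kcal/mol for the reaction energy in electronic energy between the separate, relaxed molecules of the two sides at ωB97M-V/def2-TZVP//B3LYP-D3(BJ)/def2-SVP in the gas phase was 11.5 kcal/mol too high.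

From where else can you count? The two partners form a complex, and from it the calculation has a barrier of 19.6 kcal/mol in electronic energy above the complex of the two partners at ωB97M-V/def2-TZVP//B3LYP-D3(BJ)/def2-SVP in the gas phase. At the geometry's own level, counted from the complex of the two partners the barrier in electronic energy at B3LYP-D3(BJ)/def2-SVP in the gas phase is 2.4 kcal/mol higher than counted from the separated molecules. One caution: in a basis of this size each partner borrows the other's basis functions once the two are close, which lowers the complex and the transition state by a few kcal/mol against the separated molecules (basis-set superposition).

What do other levels make of the same geometries? Side by side, with the saddle point and the minima on both sides kept as optimised at B3LYP-D3(BJ)/def2-SVP, the barrier in electronic energy above the separated molecules in the gas phase comes to 11.8 kcal/mol at B3LYP-D3(BJ)/def2-SVP, 17.9 kcal/mol at M06-2X/def2-TZVP, 16.3 kcal/mol at ωB97X-D/def2-SVP and 19.0 kcal/mol at ωB97M-V/def2-TZVP. Against the geometry's own level, in electronic energy in the gas phase, the change from B3LYP-D3(BJ)/def2-SVP to M06-2X/def2-TZVP//B3LYP-D3(BJ)/def2-SVP raises the barrier, counted from the separated molecules, by 6.1 kcal/mol. Likewise, in electronic energy in the gas phase, the change from B3LYP-D3(BJ)/def2-SVP to ωB97X-D/def2-SVP//B3LYP-D3(BJ)/def2-SVP raises the barrier, counted from the separated molecules, by 4.5 kcal/mol.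

The medium comes last. For toluene, going from the gas phase to a conductor-like polarizable continuum model of toluene at B3LYP-D3(BJ)/def2-SVP, in electronic energy, moves the barrier, counted from the separated molecules, by 0.9 kcal/mol, which counts as about the same. For acetonitrile, going from the gas phase to a conductor-like polarizable continuum model of acetonitrile at B3LYP-D3(BJ)/def2-SVP, in electronic energy, lowers the barrier, counted from the separated molecules, by 2.1 kcal/mol.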